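Take the bonds that have to be made and broken in this reaction: `CCC(=O)CC[C@@:4](C)([CH3:6])[Se@@:8](C)=[O:2]>>CCC(=O)CC[C:4](C)=[CH2:6].C[Se:8][OH:2]`. H6-O2 forms, H6-C6 breaks and C4-Se8 breaks. As drawn, from left to right, this step is a selenoxide syn elimination.

Now read the left side with me. C4 carries four carbon or selenium neighbours: a methyl group, the chain with the ketone group, C6 and Se8. C6 is itself a methyl group, and H6 is one of its three hydrogens. Se8 bears a methyl group of its own and is drawn with a double bond to O2. Read along the labels and you get a chain of atoms: H6, C6, C4, Se8, O2. The new bond H6-O2 joins the two ends of that chain.

On the right you have two molecules. One is `[CH2:6]=[C:4](C)CCC(=O)CC`, in which C6-C4 rises to a double bond and C6 has become a methylene end. The other is `C[Se:8][OH:2]`, in which O2 carries the former H6 and is singly bonded to Se8. The ketone group carries no label and stands the same on both sides.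

You need two conventions for what comes next. For the energies, unless something else is named, barriers are counted from the minimum at the reactant end of the path and given in electronic energy, in the gas phase, at B3LYP-D3(BJ)/def2-SVP. For the bonds, by bond order is meant the Wiberg bond order in the IAO basis, by charge the IAO charge.

Now follow the path, and keep your eye on H6, O2, C6 and Se8. 2% into the stretch of the path in which the bonds change, the electronic energy at B3LYP-D3(BJ)/def2-SVP in the gas phase stands at 6.1 kcal/mol above the minimum at the reactant end of the path; H6-O2 is 2.04 Å long (bond order 0.05), H6-C6 is 1.11 Å long (0.90), C4-Se8 is 2.21 Å long (0.73).

Where does the transition state lie? 58% of the stretch of the path in which the bonds change lies before the transition state.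

And how far have the bonds come there? Judged by how far the bond changes have come at the transition state, 47% on average (under 40% early, over 60% late), the transition state is central; the per cent of the stretch says where it lies on the way, which is another measure.

How high is that transition state? The calculation gives a barrier that comes to 18.9 kcal/mol in electronic energy above the minimum at the reactant end of the path at B3LYP-D3(BJ)/def2-SVP in the gas phase. Beside it stands a barrier that comes to 27.7 kcal/mol in electronic energy above the minimum at the reactant end of the path at ωB97M-V/def2-TZVP//B3LYP-D3(BJ)/def2-SVP in the gas phase.

Now the two bonds at H6. Do H6-C6 and H6-O2 change together, or one after the other? Along the path H6-C6 and H6-O2 change together.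

Which of the two has come further at the transition state? At the transition state, H6-C6 and H6-O2 are about equally far along.

And where does the selenium bond reach the midpoint of its change? C4-Se8 reaches half of its change at 58% of the stretch of the path in which the bonds change.

The path runs in one stage.

Now look once more at H6, C6 and Se8. 98% into the stretch of the path in which the bonds change, the electronic energy at B3LYP-D3(BJ)/def2-SVP in the gas phase stands at 3.2 kcal/mol above the minimum at the reactant end of the path; H6-O2 is 0.99 Å long (bond order 0.79), H6-C6 is 1.89 Å long (0.08), C4-Se8 is 2.87 Å long (0.08).

From the point at 98% of that stretch the energy has 7.8 kcal/mol yet to fall to the minimum at the product end of the path. For the whole step the calculation finds a reaction energy that comes to -4.6 kcal/mol in electronic energy between the minima at the two ends of the path at B3LYP-D3(BJ)/def2-SVP in the gas phase.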